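Look at the groups on the reacting atoms in `C/[N+:9]([CH2-:5])=[CH:3]\C#N.C[N:6]=[CH2:8]>>C[N:9]1[CH2:5][N:6](C)[CH2:8][C@H:3]1C#N`. In the first reactant a cyano group sits on C3, a methyl group sits on the middle atom N9, which bears the formal positive charge, and C5 is a bare methylene end with the formal negative charge. In the second reactant a methyl group sits on N6, and C8 is a methylene end. C3-C8 forms, C5-N6 forms, and C8-N6 and C3-N9 each drop to a single bond. The two reactants close into a five-membered ring with two nitrogens, and the cyano group stays on its carbon. As drawn, from left to right, this step is a 1,3-dipolar cycloaddition of an azomethine ylide to an imine.

How high is the barrier of this step? Which kind of energy does a quoted barrier belong to, and from which starting point is it counted? How far apart do the quoted numbers lie?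

The setting, unless another is named: electronic energy, ωB97M-V/def2-TZVP//B3LYP-D3(BJ)/def2-SVP, the gas phase, with a barrier measured from the separated molecules. The calculation finds a 2.0 kcal/mol barrier in electronic energy above the separated molecules at ωB97M-V/def2-TZVP//B3LYP-D3(BJ)/def2-SVP in the gas phase. This is the first rung of a ladder of energies. The second rung is a 4.3 kcal/mol barrier in electronic energy with zero-point energy above the separated molecules at ωB97M-V/def2-TZVP//B3LYP-D3(BJ)/def2-SVP in the gas phase. The enthalpy of activation is the difference in enthalpy between the transition state and the reactants, that is, the heat taken up at constant pressure on reaching the saddle point. The third rung is a 3.4 kcal/mol barrier in enthalpy above the separated molecules at ωB97M-V/def2-TZVP//B3LYP-D3(BJ)/def2-SVP in the gas phase. The fourth rung is a 16.8 kcal/mol barrier in free energy (harmonic, 1 atm) above the separated molecules at ωB97M-V/def2-TZVP//B3LYP-D3(BJ)/def2-SVP in the gas phase. The treatment of the low modes is another choice, and here the ladder holds a 17.0 kcal/mol barrier in free energy (low modes after Grimme, 1 atm) above the separated molecules at ωB97M-V/def2-TZVP//B3LYP-D3(BJ)/def2-SVP in the gas phase. The standard state is the final choice. For the harmonic treatment the figure is a 14.9 kcal/mol barrier in free energy (harmonic, 1 M) above the separated molecules at ωB97M-V/def2-TZVP//B3LYP-D3(BJ)/def2-SVP in the gas phase. For the other treatment of the low modes it is a 15.1 kcal/mol barrier in free energy (low modes after Grimme, 1 M) above the separated molecules at ωB97M-V/def2-TZVP//B3LYP-D3(BJ)/def2-SVP in the gas phase.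

Each of these barriers is counted from the separated molecules. What if the count begins at the complex of the two partners? Here the calculation has a 6.6 kcal/mol barrier in electronic energy above the complex of the two partners at ωB97M-V/def2-TZVP//B3LYP-D3(BJ)/def2-SVP in the gas phase. The free-energy counterpart is a 10.0 kcal/mol barrier in free energy (harmonic, 1 atm) above the complex of the two partners at ωB97M-V/def2-TZVP//B3LYP-D3(BJ)/def2-SVP in the gas phase. How far apart do the two zeros lie? Counted from the complex of the two partners the barrier in electronic energy at B3LYP-D3(BJ)/def2-SVP in the gas phase is 5.9 kcal/mol higher than counted from the separated molecules. One caution: in a basis of this size each partner borrows the other's basis functions once the two are close, which lowers the complex and the transition state by a few kcal/mol against the separated molecules (basis-set superposition).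

Where does the step lead? The step has a reaction energy that comes to -37.7 kcal/mol in electronic energy between the minima at the two ends of the path at B3LYP-D3(BJ)/def2-SVP in the gas phase. The ring closure has a reaction energy that comes to -46.4 kcal/mol in electronic energy between the minima at the two ends of the path at ωB97M-V/def2-TZVP//B3LYP-D3(BJ)/def2-SVP in the gas phase.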